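`Fc1cccc([N:2]=[N+:8]=[N-:4])c1.NC(=O)[CH:5]=[CH2:1]`

Let us draw the ring on the board. Five atoms take part: C1 and C5 from the alkene, and N2, N8 and N4 from the azide. The azide is `Fc1cccc([N:2]=[N+:8]=[N-:4])c1`, where N2 carries the fluorophenyl group, N8 is the central nitrogen with the formal positive charge, and N4 is the terminal nitrogen with the formal negative charge. The alkene is `NC(=O)[CH:5]=[CH2:1]`, where C5 carries the amide group and C1 is the methylene end. The product is `NC(=O)[C@@H:5]1[N:2](c2cccc(F)c2)[N:8]=[N:4][CH2:1]1`, a ring of five atoms as drawn.

Now we read off the bonds. N2-C5 forms, and N4-C1 forms; these two close the ring. C5-C1 drops to a single bond. N2-N8 drops to a single bond as well. In the product N8 and N4 are joined by a double bond and neither bears a formal charge. The aryl-bearing nitrogen ends up next to the amide-bearing carbon, and the terminal nitrogen on the methylene carbon.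

What do we want to know? How high is the climb? Where on the path does the transition state lie? How does each of the two new bonds stand at the points we visit? Does the path have one stage or several?

We need two conventions on the board. For the bonds, bond orders are Wiberg bond orders in the IAO basis. For the energies, what follows is electronic energy at B3LYP-D3(BJ)/def2-SVP in the gas phase wherever nothing else is named, with each barrier counted from the complex of the two partners.

We walk from the reactant end. On the way up we look at the two contacts across the ring, nitrogen to carbon on each side, and at what the energy is there. In the calculation, at 23% of the stretch of the path in which the bonds change the electronic energy at B3LYP-D3(BJ)/def2-SVP in the gas phase is 12.4 kcal/mol above the complex of the two partners, with N2-C5 at 2.35 Å (bond order 0.13), N4-C1 at 2.37 Å (0.16).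

Next on our list is the top itself, where the same two contacts are the thing to watch. The computed path says that the transition state comes at 46% of the stretch of the path in which the bonds change. Of its position, judged by how far the bond changes have come, the transition state is early. The height of that point comes out as a 16.1 kcal/mol barrier in electronic energy above the complex of the two partners at B3LYP-D3(BJ)/def2-SVP in the gas phase. A single-point energy on the same geometry gives a 21.1 kcal/mol barrier in electronic energy above the complex of the two partners at ωB97M-V/def2-TZVP//B3LYP-D3(BJ)/def2-SVP in the gas phase.

Then the question of how each new bond progresses, and we mark both on the path axis. On the amide side, N2-C5 is half changed at 61% of the stretch of the path in which the bonds change. On the methylene side, N4-C1 is half changed at 52% of that stretch. As for the form of the profile, the path has a single stage.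

Finally we go past the top toward the product end and look once again at the two ring-closing contacts, their lengths and their bond orders, along with the energy. The optimised path shows that at 77% of the stretch of the path in which the bonds change the electronic energy at B3LYP-D3(BJ)/def2-SVP in the gas phase is 3.4 kcal/mol above the complex of the two partners, with N2-C5 at 1.86 Å (bond order 0.68), N4-C1 at 1.69 Å (0.83).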